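Student: When these two molecules join into a ring, where along the way does the energy peak, and how far have the new bonds come by then?

Let us begin at the reactant end, where the two partners lie side by side and every bond is still as drawn. One partner is `CC[C:3]#[N+:2][CH2-:8]`. It has a methylene carbon C8 with a formal negative charge, bonded to N2, which carries a formal positive charge and is drawn with a triple bond to C3; C3 in turn holds an ethyl group. The other partner is `C[C:5]([N+](=O)[O-])=[CH2:1]`. Here C1 is a methylene end, doubly bonded to C5, and C5 carries both a methyl group and a nitro group.

Now look at the product, `CC[C:3]1=[N:2][CH2:8][CH2:1][C@@:5]1(C)[N+](=O)[O-]`. It contains a ring of five atoms, in which each labelled atom has a place. Two bonds form to make it. C3-C5 forms, and this joins the carbon with the ethyl group to the carbon with the methyl and nitro groups. C8-C1 forms, and this joins the two methylene carbons. Inside the alkene, C5-C1 drops to a single bond, and in the other partner N2-C3 drops from a triple to a double bond. In the whole scheme the change is `CC[C:3]#[N+:2][CH2-:8].C[C:5]([N+](=O)[O-])=[CH2:1]>>CC[C:3]1=[N:2][CH2:8][CH2:1][C@@:5]1(C)[N+](=O)[O-]`.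

That leaves several things open. How high is the climb? Where on the path does the transition state lie? Is there one stage or are there several? And how far has each of the two new bonds come at the points we stop at?

Two conventions come ahead of the numbers. For energies, unless something else is named, an energy here is an electronic energy at B3LYP-D3(BJ)/def2-SVP in the gas phase, and a barrier is counted from the complex of the two partners. For the bonds, the bond orders are of Wiberg's kind, in the IAO basis.

Our opening stop is on the climb, and the things to watch there are the two gaps between the partners, C3 to C5 and C8 to C1. The computed path shows that at 26% of the stretch of the path in which the bonds change the electronic energy at B3LYP-D3(BJ)/def2-SVP in the gas phase is 2.8 kcal/mol above the complex of the two partners, with C3-C5 at 2.61 Å (bond order 0.09), C8-C1 at 2.64 Å (0.17).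

Next, where is the top? According to the calculation, the transition state lies at 33% of the stretch of the path in which the bonds change. In addition, judged by how far the bond changes have come, the transition state is early. As for the shape of the profile, the path has a single stage.

Beyond the top, keep your eye on the same two distances and on the bond orders that go with them. Further on, at 52% of the stretch of the path in which the bonds change the electronic energy at B3LYP-D3(BJ)/def2-SVP in the gas phase is 1.1 kcal/mol below the complex of the two partners, with C3-C5 at 2.38 Å (bond order 0.28), C8-C1 at 2.16 Å (0.53).

You also asked how the two new bonds proceed. For each one the calculation marks a midpoint of its own change. For the bond between the methylene carbons, C8-C1 reaches half of its change at 50% of the stretch of the path in which the bonds change. For the bond to the carbon with the nitro group, C3-C5 reaches half of its change at 67% of that stretch.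

What remains is the height of the climb itself. The path we have walked has a barrier in electronic energy above the complex of the two partners at B3LYP-D3(BJ)/def2-SVP in the gas phase that comes to 3.1 kcal/mol. On the same geometries, a second method yields a barrier in electronic energy above the complex of the two partners at ωB97M-V/def2-TZVP//B3LYP-D3(BJ)/def2-SVP in the gas phase that comes to 4.6 kcal/mol.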